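`CS(=O)(=O)[C:1]([CH:4]=[CH2:6])=[CH2:8].CCOC[CH:2]=[O:5]`

Both dienes carry their varied group on C1: a methylsulfonyl group in `C=CC(=C)S(C)(=O)=O` and a bromine atom in `C=CC(=C)Br`. The partner in both members is the aldehyde `CCOC[CH:2]=[O:5]`, with C2 as its carbonyl carbon, O5 as its oxygen and an ethoxymethyl arm on C2. For the methylsulfonyl member the reaction as drawn is `CS(=O)(=O)[C:1]([CH:4]=[CH2:6])=[CH2:8].CCOC[CH:2]=[O:5]>>CCOC[C@H:2]1[CH2:8][C:1](S(C)(=O)=O)=[CH:4][CH2:6][O:5]1`.

C8-C2 forms and C6-O5 forms. Alongside them, C1-C4 rises to a double bond, while C8-C1, C4-C6 and C2-O5 each drop to a single bond. The varied group forms no new bond of its own. It stays on C1, the neighbour of the reacting atom C8.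

What should a group in that position do? The forecaster reasoned that C2 would be the electrophilic site and that C8 would have to supply electron density. It expected the methylsulfonyl group to pull density out of the double bond between C1 and C8. The forecaster thought that pairing so poor a C8 with the aldehyde carbon would be a mismatch. A bromine atom on C1 should act as a mild acceptor only and should return density to C8 through its lone pairs. The forecaster expected the bromo member to have the lower barrier, and it guessed a size for the gap as well.

What follows is electronic energy at ωB97M-V/def2-TZVP on geometries from B3LYP-D3(BJ)/def2-SVP in the gas phase, with each barrier counted from the separated molecules, wherever nothing else is named. As to which member: the blind forecast that the bromo member would have the lower barrier holds: the barrier in electronic energy above the separated molecules at ωB97M-V/def2-TZVP//B3LYP-D3(BJ)/def2-SVP in the gas phase for the bromo member, 23.9 kcal/mol, is lower than that for the methylsulfonyl member, 25.0 kcal/mol. The blind forecast of 2.5 kcal/mol for the gap by which the bromo member would lie below the other, both barriers taken in electronic energy above the separated molecules at ωB97M-V/def2-TZVP//B3LYP-D3(BJ)/def2-SVP in the gas phase, came out 1.4 kcal/mol too large, which counts as a hit.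

How do the two members stand in the calculation? The barrier in electronic energy above the separated molecules at ωB97M-V/def2-TZVP//B3LYP-D3(BJ)/def2-SVP in the gas phase of the methylsulfonyl member lies 1.1 kcal/mol above that of the bromo member.

What do the transition states look like? In each member the path is exo, and the reacting atoms form a ring of six atoms. The bonds to ask about are C8-C2, at the neighbour of C1, and C6-O5. The charges are IAO charges and the bond orders are of Wiberg's kind, in the IAO basis, at B3LYP-D3(BJ)/def2-SVP. The two members are about the same in the share of its change in bond order that C8-C2 has made, the share of its change in bond order that C6-O5 has made, the charge on C8, the charge on C6 and the charge on C2, all at the transition state. The transition state is central in both members.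

One reacting atom remains, the oxygen that closes onto C6. The computed structures carry a charge of -0.45 e on O5 at the transition state of the bromo member and a charge of -0.43 e on O5 at the transition state of the methylsulfonyl member.

Where does the step end? The reaction energy in electronic energy between the separate, relaxed molecules of the two sides at ωB97M-V/def2-TZVP//B3LYP-D3(BJ)/def2-SVP in the gas phase for the bromo member, -29.9 kcal/mol, is higher than that for the methylsulfonyl member, -31.7 kcal/mol.

One more view of the two barriers comes from the level of the geometries: the barrier in electronic energy above the separated molecules at B3LYP-D3(BJ)/def2-SVP in the gas phase for the bromo member, 17.9 kcal/mol, and that for the methylsulfonyl member, 17.1 kcal/mol, are about the same.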